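Look at the groups on the reacting atoms as drawn in this step: `[H]/N=[CH:4]/[O:9]CC#N.O=[CH:5]O>>N#CC[OH:9].[H]/N=[CH:4]/[C:5](=O)O`. The steps classed with this one are steps that start from two molecules, taken from a public data set and computed anew; they share one pattern of bonds with it: a carbon-carbon bond forms, a hydrogen-oxygen bond forms, a carbon-hydrogen bond breaks and a carbon-oxygen bond breaks. Membership goes by the changing bonds and by which of them share an atom, not by what else the molecules bear; the largest member has 10 non-hydrogen atoms. What do you have in front of you? In the molecule with the cyano group, C4 bears one hydrogen, a double bond to an imine nitrogen that carries its own hydrogen, and O9. O9 links C4 to a methylene group, and that methylene carries the cyano group. The other molecule is formic acid: C5 bears H5, a carbonyl oxygen and a hydroxyl group. Which bonds have to change? Two bonds break: O9-C4 breaks, and H5-C5 breaks. Two bonds form: C5-C4 forms between the two carbons, and O9-H5 forms between the ether oxygen and the hydrogen of formic acid. What shape do the reacting atoms take at the saddle point? They form a ring of four atoms: C4, O9, H5 and C5. And what is new on the product side? C4 now carries a carboxylic acid group, with C5 as its carbon, and O9 is now the oxygen of a hydroxyl group on the methylene that bears the cyano group. On geometries from B3LYP-D3(BJ)/def2-SVP throughout: electronic energies in the gas phase, with barriers from the separated molecules. +4.9 kcal/mol: by so much this step's barrier moves from B3LYP-D3(BJ)/def2-SVP, 79.1 kcal/mol, to ωB97M-V/def2-TZVP, 84.0 kcal/mol. The 72 steps of its class computed alike show +6.3 kcal/mol in the median for that change, eight of ten between +4.5 kcal/mol and +8.4 kcal/mol: this step lies inside that span. The barrier at B3LYP-D3(BJ)/def2-SVP with the class's median added came within 2.1 kcal/mol of the barrier at ωB97M-V/def2-TZVP in eight of ten or more of these steps: allow for as much on a next step of the class. Taken as it is, this step's barrier at B3LYP-D3(BJ)/def2-SVP misses the one at ωB97M-V/def2-TZVP by 4.9 kcal/mol; once the median is added the distance is 1.4 kcal/mol (the sum: 85.4 kcal/mol): within the allowance. The 72 steps counted include this step.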